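What did the forecaster have in hand, and what was withheld? It had the drawn structures, the list of bonds that change, the method and the medium. It had no energy, no length and no bond order. The reactant is `C[N-:5][N:1]([N:2]=[NH2+])[C:4](=O)O` and the product is `C[N:5]([C:4](=O)O)/[N:1]=[N:2]/N`. As drawn, N5 carries a formal negative charge and a methyl group, N1 carries the carboxyl carbon C4, and the chain beyond N2 ends in a nitrogen with a formal positive charge. N5-C4 forms and C4-N1 breaks, so the carboxyl group moves from one nitrogen to its neighbour. The reacting atoms N5, C4 and N1 make a ring of three atoms at the saddle point. In the product neither formal charge remains.

From this the forecaster reasoned that the anionic N5 should be a strong nucleophile placed next to an electrophilic carbon. It reasoned that both charges would vanish in one motion, so the step should be strongly downhill. With such a driving force the transition state was expected to come early. The forecaster thought that the tight triangle and some loss of carbonyl conjugation at C4 would carry a cost, but that the attack should still be easy. The breaking bond was expected to be only slightly stretched at the saddle point, while the forming bond should still be long.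

What has to be known first is the geometry of the triangle. How close has N5 come to C4? The optimised saddle point has N5-C4 at 1.75 Å at the transition state, against N5-C4 at 1.38 Å at the product end of the path. On this distance, the blind forecast of 1.95 Å for N5-C4 at the transition state is 0.20 Å longer than the calculated value.

And how much has the old bond given way? The path starts with C4-N1 at 1.50 Å at the reactant end of the path, and the saddle point shows C4-N1 at 1.52 Å at the transition state. The forecast of 1.55 Å for C4-N1 is 0.03 Å longer than the calculated value and counts as a hit.

Lengths alone do not say how far the bonding has changed, and a measure is needed: by bond order is meant the Wiberg bond order in the IAO basis, by charge the IAO charge, at B3LYP-D3(BJ)/def2-SVP. On that measure N5-C4 has made 41% of its change in bond order at the transition state, and C4-N1 has made 14% of its change in bond order. In the calculation, on average the two forming and breaking bonds stand at 27% of their change in bond order. Regarding the place of the saddle point on the path, the blind forecast that the transition state would be early holds: the saddle point is early.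

The remaining question is how high the saddle point lies. A convention must be fixed before any energy is named: what follows is electronic energy at M06-2X/def2-TZVP on geometries from B3LYP-D3(BJ)/def2-SVP in the gas phase wherever nothing else is named, with each barrier counted from the minimum at the reactant end of the path. The end of the path is reached with a reaction energy in electronic energy between the minima at the two ends of the path at M06-2X/def2-TZVP//B3LYP-D3(BJ)/def2-SVP in the gas phase that comes to -41.6 kcal/mol. The climb to the three-atom ring is a barrier in electronic energy above the minimum at the reactant end of the path at M06-2X/def2-TZVP//B3LYP-D3(BJ)/def2-SVP in the gas phase that comes to 24.2 kcal/mol. For that height, the blind forecast of 9.0 kcal/mol for the barrier in electronic energy above the minimum at the reactant end of the path at M06-2X/def2-TZVP//B3LYP-D3(BJ)/def2-SVP in the gas phase lies 15.2 kcal/mol under the calculated value.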